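`C[CH2:7][CH:6]1CC[CH:3]([OH:1])[O:8]1>>C(C[CH:6]=[O:8])[CH:3]=[O:1].C[CH3:7]` Of the four bonds that form or break in this step, has the bond between the ring carbon and the methylene carbon of its ethyl group come furthest at the transition state?

The reactant `C[CH2:7][CH:6]1CC[CH:3]([OH:1])[O:8]1` is a five-membered cyclic hemiacetal with a hydroxyl group on one carbon next to the ring oxygen and an ethyl group on the other. The products are the dialdehyde `C(C[CH:6]=[O:8])[CH:3]=[O:1]` and ethane `C[CH3:7]`. C7-H1 forms; O1-H1, C3-O8 and C6-C7 break. At the far side of the ethane release, where the path ends, the product molecules lie side by side in one complex.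

Bond by bond, the Wiberg order (IAO basis, at B3LYP-D3(BJ)/def2-SVP) at the reactant end of the path, then at the transition state, then at the product end: C7-H1 0.00, 0.43, 0.95; O1-H1 0.86, 0.39, 0.01; C3-O8 0.95, 0.55, 0.00; C6-C7 1.00, 0.37, 0.00; C3-O1 0.98, 1.33, 1.92; C6-O8 0.94, 1.40, 1.93. In the calculation, at the transition state C6-C7, which breaks, has gone through 63% of its change in bond order, the most among the bonds that form or break, and C3-O8, which breaks, through 43%, the least. C6-C7 joins the ring to the ethyl group, and C3-O8 is the ring bond from the hydroxyl-bearing carbon to the ring oxygen. O1-H1 makes up 52% of the stretching of the four forming and breaking bonds in the transition state's imaginary mode (1531i cm-1): the largest share.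

In e, and once more in the order reactant end of the path, transition state, product end, the named atoms bear these IAO charges, at B3LYP-D3(BJ)/def2-SVP: H1 0.33, 0.26, 0.14; O1 -0.53, -0.53, -0.38; C3 0.28, 0.29, 0.28; O8 -0.42, -0.37, -0.38; C6 0.10, 0.21, 0.28; C7 -0.23, -0.43, -0.38. C7 is the methylene carbon of the ethyl group, with the methyl group next to it, and on the way to the transition state C7 has become more negative by 0.20 e: the largest such shift among the named atoms. C6 is the ring carbon that holds the ethyl group and sits next to the ring oxygen O8, and on the way to the transition state C6 has become more positive by 0.11 e: the largest such shift among the named atoms. The Wiberg orders of an atom's own changing bonds, summed at the reactant end of the path, then at the transition state, then at the product end: C7 (C7-H1 and C6-C7): 1.00, 0.80, 0.95, with its lowest value at the transition state; C6 (C6-C7 and C6-O8): 1.94, 1.77, 1.93, with its lowest value at the transition state.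

For the hydrogen passing from the hydroxyl oxygen to the ethyl carbon through a ring of six reacting atoms, the computed path has a barrier in electronic energy above the minimum at the reactant end of the path at ωB97M-V/def2-TZVP//B3LYP-D3(BJ)/def2-SVP in the gas phase that comes to 77.1 kcal/mol.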